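What sits at the reacting atoms? The step as drawn is `C[N+:3](=[CH2:4])[N-:1]C(=O)C(F)(F)F.N#Cc1cccc([C:8]#[CH:9])c1>>C[N:3]1[CH2:4][CH:9]=[C:8](c2cccc(C#N)c2)[N:1]1C(=O)C(F)(F)F`. On the first partner, N1 carries the trifluoroacetyl group and a formal negative charge. N3, next to it, carries a methyl group and a formal positive charge, and C4 is a methylene end. On the second partner, C9 carries a hydrogen and C8 carries the aryl ring with its cyano group. Two bonds form, C4-C9 and N1-C8. C4-N3 drops to a single bond, and C9-C8, drawn triple on the left, is drawn double on the right. The product is drawn with a five-membered ring.

As drawn, from left to right, this step is a 1,3-dipolar cycloaddition of an azomethine imine to an alkyne.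

What might one foresee from this alone? The forecaster reasoned that the trifluoroacetyl group would draw electron density from the dipole and raise the barrier. The alkyne carbons would have to bend at the saddle point, and that bending should add to the cost. The forecaster mistakenly thought the dipole stayed nucleophilic at C4 (the nucleophilic end of an azomethine imine is the terminal nitrogen, here N1), and so reasoned that the electron-poor arylalkyne would be a reasonable partner. For the overall change, the forecaster reasoned that two pi bonds would be traded for two sigma bonds. The charge separation of the dipole should vanish as well, so the step was expected to be exothermic. Only the lost delocalization in the trifluoroacetamide fragment should temper that.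

Two things must now be known: how high the saddle point stands, and where the path ends. Here the level is ωB97M-V/def2-TZVP//B3LYP-D3(BJ)/def2-SVP in the gas phase, energies are told in electronic energy and a barrier is measured from the separated molecules, save where something else is named. The calculation places the saddle point at a 10.2 kcal/mol barrier at ωB97M-V/def2-TZVP//B3LYP-D3(BJ)/def2-SVP in the gas phase, in electronic energy, above the separated molecules. The blind forecast of 14.0 kcal/mol for the barrier in electronic energy above the separated molecules at ωB97M-V/def2-TZVP//B3LYP-D3(BJ)/def2-SVP in the gas phase came out 3.8 kcal/mol too high.

But a barrier above what? The reactant end of the path is a complex of the two partners, a starting point of its own. Starting there, the saddle point stands at a 19.0 kcal/mol barrier at ωB97M-V/def2-TZVP//B3LYP-D3(BJ)/def2-SVP in the gas phase, in electronic energy, above the complex of the two partners. How far apart do the two zeros lie? Counted from the complex of the two partners the barrier in electronic energy at B3LYP-D3(BJ)/def2-SVP in the gas phase is 11.2 kcal/mol higher than counted from the separated molecules. Keep basis-set superposition in mind: with a double-zeta basis, partners that sit close use each other's basis functions, so the complex and the saddle point both come out a few kcal/mol too low relative to the separated molecules.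

And does the answer depend on the method? Keep the geometries and change only the energy evaluation. The barrier in electronic energy above the separated molecules in the gas phase, always with the saddle point and the minima on both sides as optimised at B3LYP-D3(BJ)/def2-SVP, comes to 2.1 kcal/mol at B3LYP-D3(BJ)/def2-SVP, 11.1 kcal/mol at B3LYP/6-31G(d), 6.3 kcal/mol at ωB97X-D/def2-SVP, 10.6 kcal/mol at ωB97X-D/def2-TZVP and 10.2 kcal/mol at ωB97M-V/def2-TZVP. Each of these can be set against the level that made the geometries. For the first, in electronic energy in the gas phase, the change from B3LYP-D3(BJ)/def2-SVP to B3LYP/6-31G(d)//B3LYP-D3(BJ)/def2-SVP raises the barrier, counted from the separated molecules, by 9.0 kcal/mol. For the next, in electronic energy in the gas phase, the change from B3LYP-D3(BJ)/def2-SVP to ωB97X-D/def2-SVP//B3LYP-D3(BJ)/def2-SVP raises the barrier, counted from the separated molecules, by 4.2 kcal/mol. For the third, in electronic energy in the gas phase, the change from B3LYP-D3(BJ)/def2-SVP to ωB97X-D/def2-TZVP//B3LYP-D3(BJ)/def2-SVP raises the barrier, counted from the separated molecules, by 8.5 kcal/mol.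

Where, finally, does the step lead? As for the reaction energy, the blind forecast of -52.0 kcal/mol for the reaction energy in electronic energy between the separate, relaxed molecules of the two sides at ωB97M-V/def2-TZVP//B3LYP-D3(BJ)/def2-SVP in the gas phase came out 6.7 kcal/mol too high. The step has a -58.7 kcal/mol reaction energy at ωB97M-V/def2-TZVP//B3LYP-D3(BJ)/def2-SVP in the gas phase, in electronic energy, between the separate, relaxed molecules of the two sides. The path has a -44.6 kcal/mol reaction energy at ωB97M-V/def2-TZVP//B3LYP-D3(BJ)/def2-SVP in the gas phase, in electronic energy, between the minima at the two ends of the path. The same path has a -43.9 kcal/mol reaction energy at B3LYP-D3(BJ)/def2-SVP in the gas phase, in electronic energy, between the minima at the two ends of the path.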